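The forecaster reasoned that six atoms would reorganise as one array, with a hydrogen handed between two carbons while a carbon-carbon single bond is given up and a three-membered ring is made. The forecaster argued that the cyano group would finish on a saturated ring carbon and would give up its conjugation with the alkene. The forecaster thought that this cost, added to the cost of a small ring, should put the product pair above the reactant in energy. It reasoned that the cyano group might help a little at the saddle point by spreading negative charge at the carbon that bears it. The forecaster judged that cleaving one carbon-carbon bond and rebuilding another into a small ring should be harder than an ordinary hydrogen shift, and that the barrier should stand above those of simple cleavages of this kind. On the hydrogen, the forecaster expected two nearly symmetric carbon-hydrogen contacts, and it expected the hydrogen to sit closer to its new carbon than to its old one. The forecaster concluded that a transition state of an energy-consuming step should look like the products, and its guess for the position was late.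

Now let us put the structures on the board ourselves. The reactant is `C[CH:1]([CH3:7])[CH2:8]C[C:6](C#N)=[CH2:9]`. The products are propene, `C[CH:1]=[CH2:7]`, and the cyclopropane `N#C[C:6]1([CH3:9])C[CH2:8]1`. Reading the labels, C7-H7 breaks and C9-H7 forms. C1-C8 breaks and C8-C6 forms, which closes the three-membered ring at the carbon that carries the cyano group. C1-C7 rises to a double bond and C6-C9 drops to a single bond. The reacting atoms C9, C6, C8, C1, C7 and H7 make a ring of six at the transition state.

What does that ring look like in lengths? The calculation gives C9-H7 at 1.31 Å and C8-C6 at 2.14 Å and C7-H7 at 1.42 Å and C1-C8 at 2.32 Å at the transition state.

Before we talk about bond orders we fix the terms: charges are IAO charges and bond orders are Wiberg bond orders in the IAO basis, at B3LYP-D3(BJ)/def2-SVP on the data set's geometries. For the two bonds to hydrogen the calculation gives C9-H7 with a bond order of 0.52 at the transition state and C7-H7 with a bond order of 0.41. For the two carbon-carbon bonds it gives C8-C6 with a bond order of 0.37 and C1-C8 with a bond order of 0.44. On how the four stand as a group: on average the four forming and breaking bonds stand at 52% of their change in bond order. The calculation also gives a synchronicity of 0.92 at the transition state.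

Now we need energies, and one convention covers them: unless something else is named, an energy here is an electronic energy at B3LYP-D3/TZVP in the gas phase, and a barrier is counted from the reactant as the data set optimised it on its own. Bond orders and charges are ours, at B3LYP-D3(BJ)/def2-SVP on the geometries of the RGD1 data set; the energies are that set's own, at B3LYP-D3/TZVP; the set assigned the saddle point to this reaction with a trained classifier, and it reports no path followed from it at a DFT level. For the climb the calculation gives a barrier of 89.1 kcal/mol in electronic energy at B3LYP-D3/TZVP in the gas phase (above the reactant as the data set optimised it on its own). Between the two sides it gives a reaction energy of 28.5 kcal/mol in electronic energy at B3LYP-D3/TZVP in the gas phase (between the molecules of the two sides, each as the data set optimised it on its own). For the way back it gives a 60.6 kcal/mol reverse barrier in electronic energy at B3LYP-D3/TZVP in the gas phase (above the separate products, each as the data set optimised it on its own).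

We can now go through the items one at a time. On the barrier: the blind forecast of 62.0 kcal/mol for the barrier in electronic energy at B3LYP-D3/TZVP in the gas phase (above the reactant as the data set optimised it on its own) came out 27.1 kcal/mol too low. On the position of the saddle point: the blind forecast that the transition state would be late does not hold: this is a central transition state. On the new bond to hydrogen: the blind forecast of 1.32 Å for C9-H7 at the transition state came out 0.01 Å too long, which counts as a hit. On the old bond to hydrogen: the forecast of 1.42 Å for C7-H7 came out exactly right, which counts as a hit.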